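`FC(F)(F)[C:3]#[N+:6][S-:7].C1CC[C:1](=[O:4])C1`

Two bonds have to be made, C3-C1 and S7-O4, in the reaction `FC(F)(F)[C:3]#[N+:6][S-:7].C1CC[C:1](=[O:4])C1>>FC(F)(F)[C:3]1=[N:6][S:7][O:4][C:1]12CCCC2`. The step drawn here, read from left to right, is a 1,3-dipolar cycloaddition of a nitrile sulfide to a carbonyl group. This way round is one of two ways in which these two partners could add; calculation alone does not settle which way such partners take in an experiment. In the nitrile sulfide a trifluoromethyl group stands on C3, which is joined by a triple bond to N6; N6 carries the positive formal charge and the terminal S7 the negative one. The carbonyl partner is cyclopentanone, in which C1 belongs to a carbocycle of five atoms and bears O4 through a double bond. Two ring methylene groups flank C1, which carries no hydrogen. The new C3-C1 bond joins the nitrile carbon to the carbonyl carbon, and the new S7-O4 bond joins the sulfur end to the carbonyl oxygen. C3-N6 goes from a triple bond to a double bond, and C1-O4 drops to a single bond. The product has a new ring of five atoms, made up of C3, N6, S7, O4 and C1, and no atom in it carries a formal charge. C1 is the spiro centre shared by this ring and the carbocycle, with three carbons and one oxygen as its neighbours. Barriers are told in electronic energy, at B3LYP-D3(BJ)/def2-SVP; each barrier stands above the separated molecules; a solvent model enters by single points alone, on the geometries optimised in the gas phase. For this step the calculation gives a barrier of 14.6 kcal/mol in the gas phase and of 17.7 kcal/mol in a conductor-like polarizable continuum model of acetonitrile, and the shift is +3.1 kcal/mol. With 49 steps of this class counted, the shift of the barrier has +3.8 kcal/mol as its median and +2.1 kcal/mol to +5.4 kcal/mol as the span of eight in ten; this step is not one of the counted; it lies within that span; this step carries the note above, and most steps with such a note were left out of such counts. Turning to a further step of this class, add 3.8 kcal/mol to the value in the gas phase, and the result estimates that step's barrier in the conductor-like model of acetonitrile; the margin on that is 1.7 kcal/mol, the span's greatest distance from the median; the margin is as wide as the shift scatters in the class and says nothing of a model's accuracy. On the present step 14.6 kcal/mol plus 3.8 kcal/mol comes out at 18.4 kcal/mol, while the conductor-like model of acetonitrile gives 17.7 kcal/mol; the two lie 0.7 kcal/mol apart, inside the margin; with nothing added the gap would be 3.1 kcal/mol.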